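`C[c:9]1[n:6][cH:3][cH:10][n:8][n:11]1.COC(OC)[CH:5]=[CH2:2]`

A methyl group sits on C9 of the six-membered ring `C[c:9]1[n:6][cH:3][cH:10][n:8][n:11]1`, which holds three nitrogens, and C9 stands between N6 and N11. C10 of that ring carries a hydrogen and stands between C3 and N8. In the second molecule, `COC(OC)[CH:5]=[CH2:2]`, C5 carries a hydrogen and a carbon with two methoxy groups, and C2 is a methylene end. The product side is one molecule, `COC(OC)[C@H:5]1[C@@H:10]2[CH:3]=[N:6][C@@:9](C)([N:11]=[N:8]2)[CH2:2]1`.

The step drawn here, read from left to right, is a Diels-Alder reaction of an azine with an alkene.

Which atoms are joined? Two bonds form. C9-C2 ties the methylene end to the ring carbon with the methyl group, and C10-C5 ties the ring carbon with the hydrogen to the carbon that bears the two methoxy groups on its neighbour.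

What becomes of the other bonds? No bond is lost outright. C2-C5 drops to a single bond. In the former ring, N11-N8 and N6-C3 each rise to a double bond, while C9-N11, C9-N6, N8-C10 and C3-C10 each drop to a single bond.

What is the new skeleton? It is bicyclic: C9 and C10 are the bridgeheads, linked by three bridges of two atoms each, namely C2-C5, N6-C3 and N11-N8.

Both levels are run on one set of geometries, from B3LYP-D3(BJ)/def2-SVP; a reaction energy is the difference between the separate, relaxed molecules of the two sides; the comparison is of electronic energies in the gas phase.

This step's reaction energy reads -8.7 kcal/mol at B3LYP/def2-SVP and -18.6 kcal/mol at B3LYP-D3(BJ)/def2-SVP, a shift of -9.9 kcal/mol.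

Among the 586 steps counted for this class, shifts run from -12.3 kcal/mol to -8.6 kcal/mol in eight cases of ten, with a median of -10.4 kcal/mol; this step, one of those counted, lies inside that span.

For a further step of this class, the reaction energy at B3LYP-D3(BJ)/def2-SVP is estimated as the one at B3LYP/def2-SVP less 10.4 kcal/mol, allowing 1.9 kcal/mol (how far that span reaches from its median); the margin is on the shift between the two levels alone, not on how accurate either level is.

Worked on this step, -8.7 kcal/mol less 10.4 kcal/mol makes -19.1 kcal/mol; the calculation at B3LYP-D3(BJ)/def2-SVP has -18.6 kcal/mol, a gap of 0.5 kcal/mol, inside the margin.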